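In `C[CH:4]=[N+:9]=[N-:6].C[C:1]#[C:3]CO>>C[C@@H:4]1[N:9]=[N:6][C:3](CO)=[C:1]1C` two bonds have to be made, C4-C1 and N6-C3, and none has to be broken outright. C4-N9 drops to a single bond. C1-C3 is drawn triple in the reactant and double in the product. The atoms C4, N9, N6, C3 and C1 close a ring of five.

What is changed? The hydrogen member, `[CH2:4]=[N+:9]=[N-:6].C[C:1]#[C:3]CO>>C[C:1]1=[C:3](CO)[N:6]=[N:9][CH2:4]1`, differs from the methyl member in one group, the one on C4. In the methyl member C4 bears a methyl group and one hydrogen; in the hydrogen member it bears two hydrogens. The partner `C[C:1]#[C:3]CO` is the same in both, with its methyl group on C1 and its hydroxymethyl group on C3. The varied group stands directly on C4, and C4 gains a bond in this step, C4-C1.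

What does that one group do to the barrier? Here the level is ωB97M-V/def2-TZVP//B3LYP-D3(BJ)/def2-SVP in the gas phase, energies are told in electronic energy and a barrier is measured from the separated molecules, save where something else is named. Going from the hydrogen member to the methyl member lowers the barrier in electronic energy above the separated molecules at ωB97M-V/def2-TZVP//B3LYP-D3(BJ)/def2-SVP in the gas phase by 2.6 kcal/mol, from 17.8 kcal/mol to 15.2 kcal/mol.

Where on the path does each saddle point stand? Bond orders are Wiberg bond orders in the IAO basis and charges are IAO charges, at B3LYP-D3(BJ)/def2-SVP. For the position of the two saddle points, the transition state is early in both members.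

What happens at the bond that the substituted atom gains? The varied group sits on C4, and C4-C1 is the one to look at next. C4-C1 at the transition state of the hydrogen member, 2.21 Å, is shorter than that bond at the transition state of the methyl member, 2.25 Å.

And at the other end of the forming ring? For N6-C3, the optimised structures show an N6-C3 distance of 2.41 Å at the transition state of the hydrogen member and an N6-C3 distance of 2.38 Å at the transition state of the methyl member.

What charge sits on the atom that carries the varied group? The charge on C4 at the transition state of the hydrogen member, -0.28 e, is more negative than that at the transition state of the methyl member, -0.12 e. Turning to the remaining reacting atoms, the two members are about the same in the charge on N6, the charge on C1 and the charge on C3, all at the transition state.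

Where does the step end? The methyl member closes to `CC1=C(CO)N=N[C@H]1C` and the hydrogen member to `CC1=C(CO)N=NC1`. The reaction energy in electronic energy between the separate, relaxed molecules of the two sides at ωB97M-V/def2-TZVP//B3LYP-D3(BJ)/def2-SVP in the gas phase for the hydrogen member, -57.4 kcal/mol, is higher than that for the methyl member, -59.7 kcal/mol.

How far does the effect hang on the method? For the geometry's own method, the barrier in electronic energy above the separated molecules at B3LYP-D3(BJ)/def2-SVP in the gas phase for the hydrogen member, 13.6 kcal/mol, is higher than that for the methyl member, 11.3 kcal/mol.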